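Take the molecules as drawn and look at what sits on the reacting atoms: `[N-:7]=[N+:1]=[O:8].COC(=O)CC[C:2]#[CH:9]>>COC(=O)CC[c:2]1[o:8][n:1][n:7][cH:9]1`. What does the alkyne carry? C2, one end of the triple bond, bears a chain of two methylene groups that ends in the methyl ester group, and C9, the other end, bears a hydrogen. And the other molecule? You see three atoms in a row, with N7 at one end, N1 in the middle and O8 at the other end; N7 has the formal negative charge and N1 the formal positive charge.

What has to happen? O8-C2 forms, and N7-C9 forms as well. Two new bonds close a ring of five atoms in the drawn product, made up of C2, O8, N1, N7 and C9, with the ester chain still on C2 and the hydrogen still on C9.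

As drawn, from left to right, this step is a 1,3-dipolar cycloaddition of nitrous oxide to an alkyne.

The calculation optimised the saddle point and the minima on both sides at B3LYP-D3(BJ)/def2-SVP, and at the saddle point the reacting atoms form a ring of five atoms. Every other level here is a single point on those structures. So you have two questions. How high is the barrier at each level? And how far does the number differ from one level to the next?

One convention before any energy: unless something else is named, an energy here is an electronic energy at B3LYP-D3(BJ)/def2-SVP in the gas phase and a barrier is counted from the separated molecules.

Begin with the level that keeps the functional of the reference and changes the basis set. With B3LYP-D3(BJ)/def2-SVP as the reference, B3LYP-D3(BJ)/6-31G(d)//B3LYP-D3(BJ)/def2-SVP gives a barrier, counted from the separated molecules, that is 2.2 kcal/mol lower, in electronic energy in the gas phase. Now take the level that keeps the basis set of the reference and changes the functional. With B3LYP-D3(BJ)/def2-SVP as the reference, PBE0-D3(BJ)/def2-SVP//B3LYP-D3(BJ)/def2-SVP moves the barrier, counted from the separated molecules, by no more than 0.5 kcal/mol, in electronic energy in the gas phase: the two values count as about the same.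

And how high are the barriers themselves? Keeping the structures of the saddle point and of the minima on both sides as B3LYP-D3(BJ)/def2-SVP gave them, the barrier in electronic energy above the separated molecules in the gas phase is 22.9 kcal/mol at B3LYP-D3(BJ)/def2-SVP, 20.7 kcal/mol at B3LYP-D3(BJ)/6-31G(d) and 23.4 kcal/mol at PBE0-D3(BJ)/def2-SVP.

What about the two ends of the step, the separate molecules on each side? The reference level comes with a reaction energy of -47.1 kcal/mol between the separate, relaxed molecules of the two sides, in electronic energy at B3LYP-D3(BJ)/def2-SVP in the gas phase. Beside it stands a reaction energy of -51.7 kcal/mol between the separate, relaxed molecules of the two sides, in electronic energy at B3LYP-D3(BJ)/6-31G(d)//B3LYP-D3(BJ)/def2-SVP in the gas phase. The third value is a reaction energy of -52.8 kcal/mol between the separate, relaxed molecules of the two sides, in electronic energy at PBE0-D3(BJ)/def2-SVP//B3LYP-D3(BJ)/def2-SVP in the gas phase.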